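`C[C:3](=[CH2:1])[CH2:6][B-:4](F)(F)[N+:7](C)=[CH2:2]`

The question is what "the barrier" of the step below means, given that one saddle point can be quoted as several different numbers.

In the reactant, the boron atom B4 carries two fluorines and a formal negative charge, and it is bonded to the methylene carbon C6 and to N7. N7 carries a methyl group and a formal positive charge, and it is doubly bonded to the methylene carbon C2. C6 is attached to C3, which bears a methyl group and a double bond to the methylene end C1. The step as drawn is `C[C:3](=[CH2:1])[CH2:6][B-:4](F)(F)[N+:7](C)=[CH2:2]>>C[C:3]([CH2:1][CH2:2][N:7](C)[B:4](F)F)=[CH2:6]`.

As drawn, from left to right, this step is a transfer of the allyl group from boron to the imine carbon within the adduct of an allylborane with an imine, over a ring of six, giving an aminoborane.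

Reading the two sides, C1-C2 forms and C6-B4 breaks. C3-C6 rises to a double bond, C1-C3 drops to a single bond, and N7-C2 drops to a single bond. The atoms C1, C2, N7, B4, C6 and C3 make up the ring of six atoms at the transition state, which has a boat shape.

Two things are open. From where is the barrier counted, and what does each starting point give? With the geometries left as they are, what does each level of theory give?

Any energy needs its setting. The setting, unless another is named: electronic energy, ωB97M-V/def2-TZVP//B3LYP-D3(BJ)/def2-SVP, the gas phase, with a barrier measured from the reactant at its lowest located minimum. For this saddle point, the calculation returns a 16.0 kcal/mol barrier at ωB97M-V/def2-TZVP//B3LYP-D3(BJ)/def2-SVP in the gas phase, in electronic energy, above the reactant at its lowest located minimum.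

The path also has its own end on the reactant side, and that minimum is a starting point of its own. From there, the same saddle point carries a 15.1 kcal/mol barrier at ωB97M-V/def2-TZVP//B3LYP-D3(BJ)/def2-SVP in the gas phase, in electronic energy, above the minimum at the reactant end of the path.

The second question concerns the level of theory, on unchanged geometries. With the saddle point and the minima on both sides kept as optimised at B3LYP-D3(BJ)/def2-SVP, the barrier in electronic energy above the reactant at its lowest located minimum in the gas phase comes to 12.4 kcal/mol at B3LYP-D3(BJ)/def2-SVP, 13.5 kcal/mol at B3LYP-D3(BJ)/def2-TZVP, 15.8 kcal/mol at ωB97X-D/6-311+G(d,p), 14.5 kcal/mol at ωB97X-D/def2-SVP and 16.0 kcal/mol at ωB97M-V/def2-TZVP.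

Each shift can now be taken in turn. Keeping the functional, set against B3LYP-D3(BJ)/def2-SVP, B3LYP-D3(BJ)/def2-TZVP//B3LYP-D3(BJ)/def2-SVP raises the barrier, counted from the reactant at its lowest located minimum, by 1.1 kcal/mol; both barriers are in electronic energy in the gas phase. Changing the functional alone, set against B3LYP-D3(BJ)/def2-SVP, ωB97X-D/def2-SVP//B3LYP-D3(BJ)/def2-SVP raises the barrier, counted from the reactant at its lowest located minimum, by 2.1 kcal/mol; both barriers are in electronic energy in the gas phase. Changing functional and basis set, set against B3LYP-D3(BJ)/def2-SVP, ωB97X-D/6-311+G(d,p)//B3LYP-D3(BJ)/def2-SVP raises the barrier, counted from the reactant at its lowest located minimum, by 3.4 kcal/mol; both barriers are in electronic energy in the gas phase.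

The step leads to the aminoborane `[CH2:6]=[C:3](C)[CH2:1][CH2:2][N:7](C)[B:4](F)F`, in which N7 carries B4, a methyl group and the chain through C2, and C6 is a methylene end.

The step has a -24.5 kcal/mol reaction energy at B3LYP-D3(BJ)/def2-SVP in the gas phase, in electronic energy, between the minima at the two ends of the path.

It also has a -25.2 kcal/mol reaction energy at ωB97M-V/def2-TZVP//B3LYP-D3(BJ)/def2-SVP in the gas phase, in electronic energy, between the minima at the two ends of the path.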